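`CO[C:2](=[CH2:3])[O:9][CH2:1][C:7](C(=O)N(C)C)=[CH2:5]>>CO[C:2]([CH2:3][CH2:5][C:7](C(=O)N(C)C)=[CH2:1])=[O:9]`

`CO[C:2](=[CH2:3])[O:9][CH2:1][C:7](C(F)F)=[CH2:5]>>CO[C:2]([CH2:3][CH2:5][C:7](C(F)F)=[CH2:1])=[O:9]`

One class holds both reactions shown: taken from left to right as drawn, either one is a Claisen-type [3,3]-sigmatropic rearrangement of an allyl vinyl or allyl aryl ether, sulfide or amine.

The single change between the two structures is the group on C7: the dimethylcarbamoyl member carries a dimethylcarbamoyl group there, the difluoromethyl member a difluoromethyl group. On the left-hand side of each reaction stands one open-chain molecule. Its oxygen O9 links C2 to C1; C2 also bears a methoxy group and is double-bonded to the methylene carbon C3, while the methylene carbon C1 is attached to C7, which is double-bonded to the methylene carbon C5. The right-hand side also holds one molecule, a methyl ester with C2 as its carbonyl carbon, joined through C3 and C5 to C7, which now carries C1 as a terminal methylene carbon. These changes belong to both members. C3-C5 forms, a carbon-carbon bond absent from the left-hand side, and O9-C1 breaks. C2-O9 rises to a double bond, and C1-C7 rises to a double bond. C3-C2 drops to a single bond, and C7-C5 drops to a single bond. On each side the changed group sits on C7, itself an atom whose bonds change, next to C1 and C5.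

Both reaction energies are defined alike: the difference between the reactant and the product, each at its lowest located minimum, with the left-hand side subtracted; reactants and products keep their gas-phase structures, and the solvent model is applied to these in a single-point calculation; which member has the lower, that is the more negative, reaction energy is said only for differences above 1.0 kcal/mol; what is compared throughout is the electronic reaction energy at B3LYP-D3(BJ)/def2-SVP.

The dimethylcarbamoyl member has a reaction energy of -38.2 kcal/mol in the gas phase, the difluoromethyl member one of -36.9 kcal/mol; the difference comes to 1.3 kcal/mol, and the lower value belongs to the dimethylcarbamoyl member.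

In a conductor-like polarizable continuum model of toluene the dimethylcarbamoyl member shows a reaction energy of -38.1 kcal/mol, the difluoromethyl member one of -37.2 kcal/mol, 0.9 kcal/mol from each other: no lower member is named.

The difference, the difluoromethyl member's reaction energy less the dimethylcarbamoyl member's, is itself a reaction energy: that of a formal exchange, the difluoromethyl member's reaction run forwards and the dimethylcarbamoyl member's run backwards.

As the medium changes, the dimethylcarbamoyl member's reaction energy shifts by +0.1 kcal/mol, the difluoromethyl member's by -0.3 kcal/mol; the difference was +1.3 kcal/mol and becomes +0.9 kcal/mol: a change of 0.4 kcal/mol.

Within the class (1,477 counted pairs from 1,515 reactions), by size, reaction energies shift by 0.6 kcal/mol in the median and differences change by 0.3 kcal/mol; eight in ten differences change by no more than 0.6 kcal/mol; a lower member is named in the gas phase in 1,083 pairs; in the conductor-like model of toluene that member stays lower in 1,015, gives way in none, and the call is too close in 68; this pair is part of that count.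

Given a further pair from this class, estimate the difference in the conductor-like model of toluene by the one in the gas phase; eight times out of ten the two lie within 0.6 kcal/mol; the ranking is kept in 1,015 of 1,083 ranked pairs; for a single reaction energy the median shift is 0.6 kcal/mol, two times the difference's 0.3 kcal/mol or more; the counts compare one setting with the other and give no verdict on the continuum model.

Carried over unchanged, this pair's difference would be off by 0.4 kcal/mol, within the 0.6 kcal/mol allowed; the dimethylcarbamoyl member lies lower in the gas phase, while in the conductor-like model of toluene no lower member can be named.

How often such an estimate holds was counted on some computed cases of the class; for further cases it may hold less often.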